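We start with `CCCC1([S@H+:7][SiH2-:4])CC1>>CCCC1([S:7][SiH3:4])CC1`, and with the two bonds at stake in it: Si4-H7 forms and S7-H7 breaks.

As drawn, from left to right, this step is a shift of a hydrogen from sulfur to silicon in the Lewis adduct of a silylene with a single thiol molecule, the second half of the insertion into the S-H bond, computed in the gas phase.

Let us read the drawing. On the left, H7 is bonded to S7, and S7 carries a formal positive charge. Si4, bonded to S7, carries a formal negative charge and two further hydrogens. S7 is also bonded to a carbon of a three-membered ring, and that ring carbon bears a propyl chain. On the right the formal charges are gone: S7 is bonded to the ring carbon and to Si4, and Si4 holds three hydrogens, the former H7 among them.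

So H7 has to pass from S7 to Si4. We put two questions on the board. How high is the barrier to that passage at each level? And how far does each level's value lie from the value at the level of the geometry? The saddle point and the minima on both sides are optimised at B3LYP-D3(BJ)/def2-SVP, and every other level here is a single point on those geometries.

The setting, unless another is named: electronic energy, B3LYP-D3(BJ)/def2-SVP, the gas phase, with a barrier measured from the reactant at its lowest located minimum.

The starting entry on the board is a barrier that comes to 15.2 kcal/mol above the reactant at its lowest located minimum, in electronic energy at B3LYP-D3(BJ)/def2-SVP in the gas phase. The first single point, with the basis set unchanged, returns a barrier that comes to 15.1 kcal/mol above the reactant at its lowest located minimum, in electronic energy at PBE0-D3(BJ)/def2-SVP//B3LYP-D3(BJ)/def2-SVP in the gas phase. The next single point brings a barrier that comes to 16.8 kcal/mol above the reactant at its lowest located minimum, in electronic energy at PBE0-D3(BJ)/def2-TZVP//B3LYP-D3(BJ)/def2-SVP in the gas phase. The third yields a barrier that comes to 18.3 kcal/mol above the reactant at its lowest located minimum, in electronic energy at M06-2X/6-311+G(d,p)//B3LYP-D3(BJ)/def2-SVP in the gas phase.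

Now the other end of the path, the product against the reactant. Here the calculation lands on a reaction energy that comes to -43.6 kcal/mol between the reactant and the product, each at its lowest located minimum, in electronic energy at B3LYP-D3(BJ)/def2-SVP in the gas phase. The first single point brings a reaction energy that comes to -44.3 kcal/mol between the reactant and the product, each at its lowest located minimum, in electronic energy at PBE0-D3(BJ)/def2-SVP//B3LYP-D3(BJ)/def2-SVP in the gas phase. The second returns a reaction energy that comes to -43.8 kcal/mol between the reactant and the product, each at its lowest located minimum, in electronic energy at PBE0-D3(BJ)/def2-TZVP//B3LYP-D3(BJ)/def2-SVP in the gas phase. The third closes this column with a reaction energy that comes to -44.4 kcal/mol between the reactant and the product, each at its lowest located minimum, in electronic energy at M06-2X/6-311+G(d,p)//B3LYP-D3(BJ)/def2-SVP in the gas phase.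

How far does each level lie from B3LYP-D3(BJ)/def2-SVP? We take them in the same order. Going from B3LYP-D3(BJ)/def2-SVP to PBE0-D3(BJ)/def2-SVP//B3LYP-D3(BJ)/def2-SVP, in electronic energy in the gas phase, moves the barrier, counted from the reactant at its lowest located minimum, by 0.1 kcal/mol: the two values count as about the same. Next on the board, going from B3LYP-D3(BJ)/def2-SVP to PBE0-D3(BJ)/def2-TZVP//B3LYP-D3(BJ)/def2-SVP, in electronic energy in the gas phase, raises the barrier, counted from the reactant at its lowest located minimum, by 1.6 kcal/mol. Last on the board, going from B3LYP-D3(BJ)/def2-SVP to M06-2X/6-311+G(d,p)//B3LYP-D3(BJ)/def2-SVP, in electronic energy in the gas phase, raises the barrier, counted from the reactant at its lowest located minimum, by 3.1 kcal/mol.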